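The forecaster could see the two drawn molecules, the product and the bonds that change. It could see no energy, no distance and no bond order from any calculation. The whole step is `C[C:6](Cl)=[C:5]=O.C1[CH:3]=[CH:7]1>>C[C@@:6]1(Cl)[C:5](=O)[C@@H:3]2C[C@H:7]12`.

What do the structures say by themselves? Partner A is `C[C:6](Cl)=[C:5]=O`, which bears C5 and C6, and partner B is `[CH:7]1=[CH:3]C1`, which bears C3 and C7. In partner A, C5 carries the oxygen atom and C6 carries a methyl group and a chlorine atom. In partner B, C3 and C7 share the double bond of a three-membered ring. C5-C3 forms and C6-C7 forms, so a four-membered ring closes onto the three-membered one. In the drawn product C6-C5 drops to a single bond, and C3-C7 drops to a single bond as well.

How would the two new bonds share the work? The forecaster reasoned that the carbon bearing the oxygen is the end of partner A that seeks electrons. It expected the bond from that carbon to the ring carbon to be the one that counts at the saddle point. The other new bond should, to the forecaster, close only beyond the saddle point, and that distance was expected to stay long.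

How high would the climb be? The forecaster thought that the small ring of partner B would make its double bond unusually reactive. It reasoned that the chlorine atom and the methyl group would make partner A a good partner. The barrier should therefore come out below that of an ordinary alkene with such a partner.

Where on the path would the saddle point lie? The forecaster argued that a geometry with one bond still open would look like the starting molecules. It expected a large release of energy as well, and it concluded that the saddle point would be early.

Now the optimised saddle point, beginning with the bond at the oxygen-bearing carbon. The structure has C5-C3 at 1.90 Å at the transition state, against C5-C3 at 1.50 Å at the product end of the path. For this distance, the blind forecast of 1.95 Å for C5-C3 at the transition state was 0.05 Å too long, which counts as a hit.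

The second new bond is the next question. Here the geometry shows C6-C7 at 2.89 Å, while the path ends with C6-C7 at 1.53 Å at the product end of the path. The blind forecast of 2.70 Å for C6-C7 at the transition state was 0.19 Å too short.

How far have the bonds come in terms of electrons? A word on the measure: bond orders are Wiberg bond orders in the IAO basis and charges are IAO charges, at B3LYP-D3(BJ)/def2-SVP. By this measure C5-C3 has covered 43% of the way to its product bond order at the transition state, and C6-C7 has covered 12% of the way to its product bond order. The two bonds that were double in the starting molecules show a bond order of 1.48 for C6-C5 and a bond order of 1.45 for C3-C7. Electron density has moved between the molecules too: partner A has taken up 0.21 e of charge at the transition state. Over both new bonds, the two forming bonds have made 27% of their change in bond order on average at the transition state. As to the place of the saddle point on the path, the blind forecast that the transition state would be early holds: the saddle point is early.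

What does it cost to reach this geometry? The convention comes in front of the energies: what follows is electronic energy at ωB97M-V/def2-TZVP on geometries from B3LYP-D3(BJ)/def2-SVP in the gas phase wherever nothing else is named, with each barrier counted from the complex of the two partners. Splitting the climb from the free molecules into its parts, the 20.7 kcal/mol of electronic energy to distort partner A, the 6.1 kcal/mol of electronic energy to distort partner B and the electronic interaction energy of -17.6 kcal/mol between them add up to the barrier of 9.2 kcal/mol in electronic energy above the separated molecules at B3LYP-D3(BJ)/def2-SVP in the gas phase. At the far end, ring closure leaves a reaction energy in electronic energy between the minima at the two ends of the path at ωB97M-V/def2-TZVP//B3LYP-D3(BJ)/def2-SVP in the gas phase that comes to -62.0 kcal/mol.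

There remains the height of the climb from the complex. The calculation finds a barrier in electronic energy above the complex of the two partners at ωB97M-V/def2-TZVP//B3LYP-D3(BJ)/def2-SVP in the gas phase that comes to 16.5 kcal/mol. On that height, the blind forecast of 12.0 kcal/mol for the barrier in electronic energy above the complex of the two partners at ωB97M-V/def2-TZVP//B3LYP-D3(BJ)/def2-SVP in the gas phase was 4.5 kcal/mol too low.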